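The reaction as drawn is `O[C@H:4]1[CH:8]=[CH:7][C@@H:1]1O>>O/[CH:4]=[CH:8]/[CH:7]=[CH:1]/O`. Sorted by what happens to the bonds, this step stands with steps that start from one molecule, from a public data set, recomputed at one level, in which likewise a carbon-carbon bond breaks, two carbon-carbon single bonds become double bonds and a carbon-carbon double bond becomes a single bond. The class takes in which changing bonds share an atom and leaves out all else in a structure; in size the members go up to 10 non-hydrogen atoms.

C4-C1 is the bond to be broken. C4-C8 rises to a double bond, C1-C7 rises to a double bond, and C8-C7 drops to a single bond. No bond forms between atoms that were unconnected in the reactant. That reactant is a cyclobutene: a four-membered carbon ring running through C4, C8, C7 and C1, with a hydroxy group on each of its two saturated carbons. C4 and C1 each carry one hydroxy group and one hydrogen, and C8 and C7 each carry one hydrogen. C4 and C1 are both stereocentres as drawn, and the two hydroxy groups stand trans to each other on the ring. The four carbons are the only reacting atoms, and at the saddle point they form a ring of four atoms. The product is an open chain, a diene with a hydroxy group at each end. C4 and C1 are its terminal carbons, and each bears its oxygen and one hydrogen on a new double bond, drawn with trans geometry.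

The two barriers are taken from the minimum at the reactant end of the path; one level serves throughout, B3LYP-D3(BJ)/def2-SVP in the gas phase, for geometries and harmonic frequencies too; in this class one molecule passes through the saddle point. Zero-point energy is what a molecule's vibrations keep at absolute zero; a barrier takes in its change from starting point to saddle point. This step has an electronic barrier of 16.8 kcal/mol; with zero-point energy it stands at 15.8 kcal/mol: a correction of -1.0 kcal/mol. -1.6 kcal/mol is the median correction over 35 of the class's steps, and -2.1 kcal/mol to -1.2 kcal/mol holds four in five of them; the step told here lies over that range. On a further step of the class take 1.6 kcal/mol off the electronic barrier and keep a margin of 0.5 kcal/mol: that held in at least four of five counted steps. Here: 15.2 kcal/mol with the median correction, 15.8 kcal/mol by the calculation: 0.6 kcal/mol apart, outside the margin.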